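A: Take the structures as drawn: `c1ccc(cc1)O[C@:6]([O-:2])([NH2+:8]Cc1c(nc(o1)-c1c2ccc(nc2c(OC)cc1)C(F)(F)F)C(=O)N1CCC1)OC(C)(C)C.[nH:10]1cccc[c:5]1=[O:3]>>c1cc(nc2c1c(-c1oc(c(n1)C(N1CCC1)=O)C[NH:8][C@:6](Oc1ccccc1)([OH:2])OC(C)(C)C)ccc2OC)C(F)(F)F.[n:10]1cccc[c:5]1[OH:3]`. The forecaster reasoned at first sight that the pyridone would serve as a two-ended shuttle on the adduct.

B: Which atoms are in play?

A: The substrate carries a negative charge on O2 and a positive charge on N8, which bears H8. The pyridone has H10 on N10 and O3 on C5. In the products O2-H10 and H8-O3 are new bonds, while N8-H8 and N10-H10 are lost. O3-C5 becomes a single bond.

B: What did the forecaster make of the energy?

A: It reasoned that the charge-separated adduct should be very high in energy in the gas phase. The forecaster argued that the oxyanion should be strongly basic and that an acidic ammonium would sit next to it. It expected that neutralising both charges would release a great deal of energy. The forecaster concluded that the transition state should come very early in energy terms. Zero-point loss in the two stretching modes should wear the barrier down further, and the free energy correction could shift it slightly either way.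

B: And the two protons? How far should each have moved at the saddle point?

A: The forecaster reasoned that N10-H10 was the acid best matched to the oxyanion, while O3 should be only a weak base toward the ammonium. It expected O2 to pull H10 first and to leave a ring whose O3 should be basic enough to take H8. At the transition state H10 should be well advanced, and H8 should be less advanced.

B: What stands behind the numbers?

A: In kind, the step is a proton relay by way of 2-pyridone which converts a zwitterionic tetrahedral adduct into the neutral form. Energies and structures were taken from OrbMol v2, which is a neural network potential. Counting starts at the reactant-side minimum, in gas-phase free energy (low modes treated after Grimme, at 298 K and 1 atm); at the start of the path the molecules form a single complex.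

B: How high does the barrier lie?

A: The calculation comes to a 1.9 kcal/mol barrier. The blind guess of 2.0 kcal/mol for the barrier came out 0.1 kcal/mol too high. Only one starting conformer and arrangement of the partners was followed.

B: And the two sides of the step against each other?

A: Next comes a reaction energy of -2.8 kcal/mol, from the first minimum to the last, where the products remain together as one complex. At this level, and from complex to complex, the step releases less energy than the forecaster expected.

B: Now the bonds that form.

A: In the products the optimised structures have O2-H10 at 1.00 Å in the path's last minimum and an H8-O3 distance of 1.00 Å in the path's last minimum. O2-H10 in the transition structure, 1.19 Å, is shorter than H8-O3, 1.32 Å.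

B: How far have the four bonds to hydrogen changed?

A: GFN2-xTB provided the bond orders, of Wiberg's kind. For the new bonds the calculation gives a bond order of 0.45 for O2-H10 at the saddle point and a bond order of 0.33 for H8-O3. The two bonds to hydrogen that break carry a bond order of 0.54 for N8-H8 and a bond order of 0.42 for N10-H10.

B: And the two carbon-oxygen bonds?

A: They stand at a bond order of 1.13 for C6-O2 and a bond order of 1.35 for O3-C5.

B: Now the length of N8-H8.

A: The geometries have N8-H8 at 1.05 Å at the path's reactant end and an N8-H8 distance of 1.19 Å at the saddle point. The forecast of 1.18 Å for N8-H8 was 0.01 Å too short.

B: And N10-H10?

A: Here the calculation finds an N10-H10 distance of 1.05 Å at the reactant end of the path and an N10-H10 distance of 1.29 Å at the transition state. The guess of 1.35 Å for N10-H10 came out 0.06 Å too long. The potential mimics ωB97M-V with def2-TZVPD. The energy of the saddle point was lowered by three tenths of a kcal/mol, a shift fitted to DFT on steps of this kind. A hydrogen bond that is not drawn joins a hydrogen on nitrogen of the substrate to a carbonyl oxygen of the substrate at the start and at the saddle point.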